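In `N[C:3](O)=[O:7].O=[C:6]=[N:5]O>>N[C:3]1(O)[O:7][C:6](=O)[N:5]1O`, which bonds between the labelled atoms have to be made and which lose order, and how does the barrier of this step stand within its class between two kinds of calculation on one set of geometries? A class here gathers steps in which the same bonds change; in this step a carbon-nitrogen bond forms, a carbon-oxygen bond forms, a carbon-nitrogen double bond becomes a single bond and a carbon-oxygen double bond becomes a single bond; its fellow members are steps that start from two molecules, from a public data set, recomputed here. The class takes in which changing bonds share an atom and leaves out all else in a structure; in size the members go up to 9 non-hydrogen atoms.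

The bonds to be made are C3-N5 and O7-C6, and two bonds change order: C3-O7 drops to a single bond and N5-C6 drops to a single bond. Carbamic acid supplies C3 and O7. C3 is its carbonyl carbon; beyond O7 it bears an amino group and a hydroxyl group, and O7 is bonded to C3 alone. The partner, an isocyanate whose nitrogen bears a hydroxyl group, supplies N5 and C6. C6 is the central carbon of a cumulated chain, doubly bonded to N5 on one side and to a terminal oxygen on the other. C3 pairs with N5 and O7 pairs with C6, so the carbonyl group of the acid adds across the N5-C6 double bond. The product holds a new four-membered ring of C3, O7, C6 and N5, in which C3 is a saturated carbon with the amino and hydroxyl groups, C6 is a carbonyl carbon and N5 is a nitrogen with its hydroxyl group.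

Barriers from the separated molecules, in electronic energy, in the gas phase, on geometries optimised at B3LYP-D3(BJ)/def2-SVP. The barrier of this step: 20.8 kcal/mol at B3LYP/def2-SVP; 17.1 kcal/mol at B3LYP-D3(BJ)/def2-SVP; the move, -3.7 kcal/mol. Eight of ten of the 88 steps of its class computed alike show a move between -5.9 kcal/mol and -3.9 kcal/mol, with a median of -4.7 kcal/mol: this step lies over the upper end of that span. For a next step of this class computed alike, add the class's median to its barrier at B3LYP/def2-SVP and allow 1.2 kcal/mol either way for the barrier at B3LYP-D3(BJ)/def2-SVP: of the steps counted, eight of ten or more bear that out. This step's own barriers, 20.8 kcal/mol at B3LYP/def2-SVP and 17.1 kcal/mol at B3LYP-D3(BJ)/def2-SVP, differ by 3.7 kcal/mol; the sum with the median, 16.1 kcal/mol, is 1.0 kcal/mol off, within the allowance; the allowance is the longer of the span's two sides from the median, so a step beyond the end nearer the median can still lie within the allowance. This step is itself among the 88 steps counted.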